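In `FC(F)[C:1]#[CH:6].C1CO[BH:4]O1>>FC(F)[C:1](=[CH2:6])[B:4]1OCCO1`, the alkyne carbon C1 carries the difluoromethyl group, whereas its neighbour C6 is the terminal carbon and bears one hydrogen. The two fluorine atoms sit on the carbon next to C1, one bond away from the reacting atom. B4 is bonded to two ring oxygen atoms and to H4, the hydrogen that moves. Partner A is `[CH:6]#[C:1]C(F)F`, which bears C1 and C6, and partner B is `[BH:4]1OCCO1`, which bears B4 and H4. As drawn, from left to right, this step is a hydroboration of an alkyne by a free monomeric borane, boron and hydrogen adding to one side over four centres. As drawn, C1-B4 forms, C6-H4 forms and B4-H4 breaks, so boron ends on the carbon that bears the difluoromethyl group and H4 ends on C6. C1-C6 is drawn triple on the left and double on the right. How long are the three bonds at the transition state?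

Partner B enters with B4-H4 measuring 1.20 Å at the reactant end of the path, and the saddle point has lengths of 1.82 Å for C1-B4 and 1.67 Å for C6-H4 and 1.27 Å for B4-H4 at the transition state. At the product end stand C1-B4 measuring 1.56 Å at the product end of the path and C6-H4 measuring 1.09 Å. The bond orders are of Wiberg's kind, in the IAO basis and the charges are IAO charges, at B3LYP-D3(BJ)/def2-SVP. How far has each bond come, and which of the two new bonds is in front? At the transition state, C1-B4 is further along than C6-H4. In the bond orders, the bond order of C6-H4 at the transition state, 0.18, is smaller than that of C1-B4, 0.46. For the breaking bond, B4-H4 stands at 33% of its change in bond order at the transition state. The three forming and breaking bonds have made 33% of their change in bond order on average. The saddle point is early, and the path runs in one stage.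

Which way does charge move between the partners? Partner A has given up 0.14 e of charge at the transition state, and partner B has taken up 0.14 e of charge at the transition state. For the frontier orbitals, the gap from the HOMO of partner A to the LUMO of partner B at B3LYP-D3(BJ)/def2-SVP, 9.3 eV, is larger than the gap from the HOMO of partner B to the LUMO of partner A at B3LYP-D3(BJ)/def2-SVP, 7.6 eV.

Unless something else is named, barriers are counted from the complex of the two partners and given in free energy (harmonic, 1 M), in the gas phase, at ωB97M-V/def2-TZVP//B3LYP-D3(BJ)/def2-SVP. What does it cost to bend each partner into shape? The electronic distortion energy of partner B at B3LYP-D3(BJ)/def2-SVP in the gas phase, 21.8 kcal/mol, is larger than that of partner A, 7.8 kcal/mol. How high is the barrier? The calculation gives a 41.8 kcal/mol barrier at ωB97M-V/def2-TZVP//B3LYP-D3(BJ)/def2-SVP in the gas phase, in free energy (harmonic, 1 M), above the complex of the two partners. Where does the step end? The two ends of the path are separated by a -45.1 kcal/mol reaction energy at ωB97M-V/def2-TZVP//B3LYP-D3(BJ)/def2-SVP in the gas phase, in free energy (harmonic, 1 M), between the minima at the two ends of the path.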